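`C[Si](C)(C)C[C:7]1=[CH:6][CH2:1][O:8][S@@:3](=O)[CH2:9]1>>C[Si](C)(C)C[C:7]([CH:6]=[CH2:1])=[CH2:9].O=[S:3]=[O:8]`

`O=[S@@:3]1[CH2:9][CH:7]=[CH:6][CH2:1][O:8]1>>O=[S:3]=[O:8].[CH2:9]=[CH:7][CH:6]=[CH2:1]`

As drawn, from left to right, either reaction is a retro-hetero-Diels-Alder loss of sulfur dioxide from a sultine to a diene.

Both reactions start from a sultine ring of six atoms, running from S3 through C9, C7, C6, C1 and O8 back to S3, with one further oxygen on S3 outside the ring and a double bond between C7 and C6. In each reaction two ring bonds break in the same step: C9-S3 and C1-O8. C7-C6 drops to a single bond. C9-C7 rises to a double bond, C6-C1 rises to a double bond, and O8-S3 rises to a double bond. The one group that differs stands on C7. In the hydrogen member C7 carries a hydrogen atom; in the (trimethylsilyl)methyl member it carries a methylene carbon bonded to a silicon atom with three methyl groups. C7 is an end of neither breaking bond, and it stands next to C9, the carbon that loses S3. Each reaction gives sulfur dioxide, made up of S3, O8 and the oxygen outside the ring, and a diene with the chain C9, C7, C6, C1. That diene is buta-1,3-diene in the hydrogen member and carries the group on C7 in the (trimethylsilyl)methyl member.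

The geometries come from the gas phase for both media; two barriers that lie 1.0 kcal/mol or less apart count as too close to call; electronic energy and the level B3LYP-D3(BJ)/def2-SVP hold for every barrier here; for either member a barrier is the height above the reactant at its lowest located minimum.

In the gas phase the calculation gives 19.5 kcal/mol for the (trimethylsilyl)methyl member and 21.5 kcal/mol for the hydrogen member; the (trimethylsilyl)methyl member's is the lower by 2.0 kcal/mol.

In a conductor-like polarizable continuum model of acetonitrile the barrier is 18.7 kcal/mol for the (trimethylsilyl)methyl member and 21.3 kcal/mol for the hydrogen member: the two lie 2.6 kcal/mol apart, and the (trimethylsilyl)methyl member has the lower barrier.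

Between the gas phase and the conductor-like model of acetonitrile the two barriers move by -0.8 kcal/mol (the (trimethylsilyl)methyl member) and -0.2 kcal/mol (the hydrogen member); the gap between the two, counted as the hydrogen member's barrier less the (trimethylsilyl)methyl member's, changes from +2.0 kcal/mol to +2.6 kcal/mol, by 0.6 kcal/mol.

Over 240 counted pairs, made of 221 reactions of this class, the same change of medium moves a barrier by 0.5 kcal/mol in the median and a pair's gap by 0.3 kcal/mol, sizes without sign; eight of ten gaps move by 0.7 kcal/mol or less; 117 of the pairs have a gap that is called in the gas phase: in the conductor-like model of acetonitrile the order is kept in 109 of these, turned round in none and too close to call in 8; this pair is one of those counted.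

Where a further pair of the class comes in, take the gap in the gas phase as the estimate of the gap in the conductor-like model of acetonitrile, usually to within 0.7 kcal/mol; against a gap's 0.3 kcal/mol, a barrier's own median move is 0.5 kcal/mol: more, but not twice as much; how true the continuum model is lies outside these numbers.

This pair's gap moves by 0.6 kcal/mol, within the 0.7 kcal/mol that eight of ten keep; the pair's order holds: the (trimethylsilyl)methyl member has the lower barrier in the gas phase and in the conductor-like model of acetonitrile.

How often such an estimate holds was counted on some computed cases of the class; for further cases it may hold less often.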